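In `COC(=O)C[C:5]#[N+:7][S-:6]` the reacting chain runs C5, N7, S6: C5 bears a methylene group, and that methylene carries a methyl ester group; N7 stands between C5 and S6 and has the formal positive charge; S6 is the end atom of the chain and has the formal negative charge. In `[CH2:2]=[CH:8]c1ccco1` the two reacting atoms are the carbons of a vinyl group. C8 bears one hydrogen and is attached to a furan ring at the ring carbon next to the ring oxygen, while C2 is the unsubstituted methylene end. The furan ring thus stands directly on a reacting atom, and the ester group stands one carbon away from one. The reaction as drawn is `COC(=O)C[C:5]#[N+:7][S-:6].c1coc([CH:8]=[CH2:2])c1>>COC(=O)C[C:5]1=[N:7][S:6][C@H:8](c2ccco2)[CH2:2]1`. As drawn, from left to right, this step is a 1,3-dipolar cycloaddition of a nitrile sulfide to an alkene.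

The vinyl group is joined to both ends of the chain. C5-C2 forms, linking the nitrile carbon to the methylene end, and S6-C8 forms, linking the sulfur to the carbon that bears the furan ring. These are the two new bonds, and no bond breaks as drawn. C2-C8 drops to a single bond. C5-N7, a triple bond in the reactant, is a double bond in the product. The product `COC(=O)C[C:5]1=[N:7][S:6][C@H:8](c2ccco2)[CH2:2]1` holds a new five-membered ring of C5, N7, S6, C8 and C2 and has no formal charges. In that ring C5 keeps the side chain with the ester group, C2 is a ring methylene, and C8 bears the furan ring and one hydrogen, with its configuration drawn as a defined stereocentre.

On geometries from B3LYP-D3(BJ)/def2-SVP throughout: electronic energies in the gas phase, with barriers from the complex of the two partners. The two molecules first bind to a complex that lies 0.2 kcal/mol below them at B3LYP/def2-SVP; from the separated molecules the saddle point stands at 10.5 kcal/mol: the barriers here count from the complex, where the climb starts. The depth of the complex is no sharp number here: in a double-zeta basis close partners borrow each other's basis functions, and that lowers both the complex and the transition state by a few kcal/mol against the separated molecules. Between B3LYP/def2-SVP and B3LYP-D3(BJ)/def2-SVP this step's barrier moves by -0.1 kcal/mol: from 10.7 kcal/mol to 10.6 kcal/mol. Among the 667 steps of its class computed alike the median move is -2.7 kcal/mol; between -3.8 kcal/mol and -1.2 kcal/mol lie eight of ten: this step lies over the upper end of that span. In eight of ten or more of these steps the class's median, added to the barrier at B3LYP/def2-SVP, gave the barrier at B3LYP-D3(BJ)/def2-SVP to within 1.5 kcal/mol: on a next step of the class computed alike allow for that much. For this step the sum did not come within the allowance: 8.0 kcal/mol, 2.6 kcal/mol from its barrier at B3LYP-D3(BJ)/def2-SVP; with nothing added the two barriers lie 0.1 kcal/mol apart; this step is one of the 667 steps counted.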